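Which bonds have to be made and broken in `C[Si](C)(C)[C:1]1=[CH:2][C@@H:4](C)[O:9]1>>C[Si](C)(C)[C:1](/[CH:2]=[CH:4]/C)=[O:9]`? As drawn, from left to right, this step is a four-electron ring opening of a 2H-oxete. You can name the one bond that has to break straight away: O9-C4 breaks. Does a bond form between two atoms that were unbonded? None does. The other three changes are changes of order between atoms that are already joined: O9-C1 rises to a double bond, C2-C4 rises to a double bond, and C1-C2 drops to a single bond.

What are you starting from? The reactant holds a ring of four atoms, one oxygen and three carbons. Now go round it with me. O9 is joined by single bonds to C1 and C4, C1 and C2 share the double bond, and a single bond joins C2 to C4. What sits on these atoms? C1 carries the trimethylsilyl group, so silicon stands directly on a ring carbon that also bears oxygen. C2 carries one hydrogen. C4 carries one hydrogen and a methyl group, and its four different neighbours make it the one stereocentre of the reactant. O9 has nothing beyond its two ring bonds.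

And what is new in the product? The ring is gone, and you have an open-chain acylsilane. C1 bears a carbonyl oxygen, O9, beside its trimethylsilyl group. C4 has lost its stereocentre and is now an alkene carbon, with its methyl group drawn trans to C1 across C2-C4.

Gas phase, electronic energies, barriers from the reactant at its lowest located minimum; the geometries come from B3LYP-D3(BJ)/def2-SVP. This step's barrier is 24.7 kcal/mol at B3LYP-D3(BJ)/def2-SVP and 23.2 kcal/mol at B3LYP-D3(BJ)/def2-TZVP: it moves by -1.5 kcal/mol. The class's own record, 206 steps computed alike: a median move of -1.8 kcal/mol, eight of ten from -2.4 kcal/mol to -1.3 kcal/mol: this step lies inside that span. In eight of ten or more of these steps the class's median, added to the barrier at B3LYP-D3(BJ)/def2-SVP, gave the barrier at B3LYP-D3(BJ)/def2-TZVP to within 0.6 kcal/mol: on a next step of the class computed alike allow for that much. On this step itself 24.7 kcal/mol with the median added gives 22.9 kcal/mol, 0.3 kcal/mol from the 23.2 kcal/mol at B3LYP-D3(BJ)/def2-TZVP: within that allowance.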